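Which bonds have to be made and broken in `C/[N:2]=[N+:7](\C)[N-:3]C.C[CH:6]=[CH2:5]>>C[N:2]1[N:7](C)[N:3](C)[C@H:6](C)[CH2:5]1`, and what barrier does the calculation find for this step?

The step drawn here, read from left to right, is a 1,3-dipolar cycloaddition of an azimine to an alkene.

Two bonds have to be made: N2-C5 and N3-C6. No atom leaves either molecule, and no link between two atoms is lost outright: what gives way is bond order. N2-N7 drops to a single bond, and C5-C6 drops to a single bond. N7-N3 is drawn as a single bond on both sides of the arrow.

Now look at each molecule in turn. The azimine `C/[N:2]=[N+:7](\C)[N-:3]C` is an open chain of three nitrogen atoms, N2, N7 and N3, with N7 in the middle. Each of the three carries one methyl group. N2 is doubly bonded to N7, N7 carries the formal positive charge, and N3, singly bonded to N7, carries the formal negative charge. The alkene `[CH2:5]=[CH:6]C` is propene, a chain of three carbons. Its double bond joins C5 and C6. C5 is the methylene end, with two hydrogens. C6 bears one hydrogen and the methyl group. The two ends of the nitrogen chain are the atoms that take up carbon: N2 is joined to the methylene end C5, and N3 to C6, the carbon with the methyl group.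

The product `C[C@@H:6]1[CH2:5][N:2](C)[N:7](C)[N:3]1C` is a saturated ring of five atoms, three nitrogens and two carbons, with N2-C5 and N3-C6 as its new bonds. It has no formal charges, each nitrogen bears a methyl group, and C6 is now a stereocentre.

The geometries come from B3LYP-D3(BJ)/def2-SVP; the barriers, electronic energies in the gas phase, count from the separated molecules. -8.9 kcal/mol: by so much this step's barrier moves from B3LYP/def2-SVP, 25.4 kcal/mol, to B3LYP-D3(BJ)/def2-SVP, 16.5 kcal/mol. In its class, 154 steps computed alike, the same change comes to -10.3 kcal/mol in the median and to between -11.6 kcal/mol and -8.5 kcal/mol in eight of ten: this step lies inside that span. In eight of ten or more of these steps the class's median, added to the barrier at B3LYP/def2-SVP, gave the barrier at B3LYP-D3(BJ)/def2-SVP to within 1.8 kcal/mol: on a next step of the class computed alike allow for that much. For this step the sum is 15.1 kcal/mol and the barrier at B3LYP-D3(BJ)/def2-SVP 16.5 kcal/mol: 1.4 kcal/mol apart, within the allowance.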